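`[H]/N=[C:4](\[C:7](C)=[CH2:6])[C:3](C)(C)[NH2:8]>>C[C:7]([CH3:6])=[C:4]=N.C[C:3](C)=[NH:8]`

As drawn, the reactant is an imine whose carbon carries an isopropenyl group and a quaternary carbon with two methyl groups and an amino group. The products are a ketenimine with two methyl groups and the imine of acetone. One bond forms, C6-H8; two bonds break, N8-H8 and C3-C4.

The reacting atoms form a ring of six atoms at the transition state, and at the product end of the path the product molecules lie side by side in one complex.

The Wiberg bond orders (IAO basis, at B3LYP-D3(BJ)/def2-SVP) of the bonds that change, each at the reactant end of the path, at the transition state and at the product end: C6-H8 0.01, 0.35, 0.93; N8-H8 0.92, 0.56, 0.01; C3-C4 0.93, 0.24, 0.00; C3-N8 0.99, 1.46, 1.91; C7-C4 0.98, 1.47, 1.76; C6-C7 1.91, 1.30, 1.01.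

C3-C4 joins the quaternary carbon to the imine carbon, and C6-H8 links the methylene end of the isopropenyl group to the hydrogen that starts on the amino nitrogen. In the calculation, at the transition state C3-C4, which breaks, has gone through 75% of its change in bond order, the most among the bonds that form or break, and C6-H8, which forms, through 37%, the least.

The synchronicity at the transition state is 0.76: it is counted only over the bonds that form or break (C6-H8, N8-H8 and C3-C4), not over those that only change their order, and 1 would mean that all of them have gone through the same share of their change in bond order.

Atom by atom, the IAO charge, at B3LYP-D3(BJ)/def2-SVP, in e at the reactant end of the path, the transition state, the product end: H8 0.23, 0.21, 0.15; N8 -0.54, -0.43, -0.45; C3 0.14, 0.17, 0.21; C4 0.15, 0.11, 0.17; C7 0.00, -0.03, -0.09; C6 -0.31, -0.43, -0.38.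

C6 is the terminal methylene carbon of the isopropenyl group, drawn with a double bond to C7, and it ends as a methyl carbon of the ketenimine. By the computed charges, the largest shift toward negative charge among the named atoms on the way to the transition state is C6's: 0.12 e.

N8 is the amino nitrogen on the quaternary carbon C3, and it ends as the nitrogen of the imine of acetone. The same analysis finds that among the named atoms N8 has become more positive by 0.11 e on the way to the transition state, more than any other.

The Wiberg orders of an atom's own changing bonds, summed at the reactant end of the path, then at the transition state, then at the product end: C6 (C6-H8 and C6-C7): 1.92, 1.65, 1.94, with its lowest value at the transition state; N8 (N8-H8 and C3-N8): 1.91, 2.02, 1.92, with its highest value at the transition state.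

For the passage of H8 across the ring of six atoms with the parting of the two fragments, the calculation gives a barrier in electronic energy above the minimum at the reactant end of the path at ωB97M-V/def2-TZVP//B3LYP-D3(BJ)/def2-SVP in the gas phase that comes to 60.4 kcal/mol.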